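Start with what sits at the reacting atoms in `CCC/[C:3](C)=[S+:5]/[O-:4]` and `C1COC([C:8]#[CH:1])O1`. In the sulfine, C3 carries a propyl chain and a methyl group and is double-bonded to S5. No hydrogen stands on C3. S5 carries the formal plus charge and is singly bonded to O4, which carries the formal minus charge. In the alkyne, C1 is the terminal carbon and bears one hydrogen. C8 bears a dioxolane ring, attached through the ring carbon that stands between the two ring oxygens. That ring is five-membered and takes no part in the bond changes. The whole step as drawn: `CCC/[C:3](C)=[S+:5]/[O-:4].C1COC([C:8]#[CH:1])O1>>CCC[C@:3]1(C)[S:5][O:4][C:8](C2OCCO2)=[CH:1]1`. The step drawn here, read from left to right, is a 1,3-dipolar cycloaddition of a sulfine (a thiocarbonyl oxide) to an alkyne.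

Two bonds form, and they join the sulfine to the alkyne through its carbon and its oxygen. C3-C1 forms between the substituted carbon of the sulfine and the terminal carbon of the alkyne. O4-C8 forms between the oxygen and the alkyne carbon that bears the dioxolane ring. C3-S5 drops to a single bond, and C1-C8 drops to a double bond. S5-O4 is drawn single on both sides of the arrow. The product `CCC[C@@:3]1(C)[CH:1]=[C:8](C2OCCO2)[O:4][S:5]1` holds a new five-membered ring of C3, S5, O4, C8 and C1, and it is drawn with no formal charges. C3 now bears four different groups and is drawn with one defined configuration. C1 keeps its hydrogen, C8 keeps the dioxolane ring and now bears O4, and S5 bears C3 and O4.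

On geometries from B3LYP-D3(BJ)/def2-SVP throughout: electronic energies in the gas phase, with barriers from the complex of the two partners. The barrier of this step: 24.1 kcal/mol at B3LYP/def2-SVP; 21.5 kcal/mol at B3LYP-D3(BJ)/def2-SVP; the move, -2.6 kcal/mol. Of its class 42 steps are computed alike: for them that move has a median of -2.6 kcal/mol, and eight of ten lie between -4.0 kcal/mol and -1.8 kcal/mol: this step lies inside that span. A next step of this class computed alike: its barrier at B3LYP/def2-SVP plus the class's median, give or take 1.4 kcal/mol, is what to expect at B3LYP-D3(BJ)/def2-SVP: it held in eight of ten or more of these steps. For this step too the sum came within the allowance: 21.5 kcal/mol, 0.0 kcal/mol from its barrier at B3LYP-D3(BJ)/def2-SVP; with nothing added the two barriers lie 2.6 kcal/mol apart; this step is one of the 42 steps counted.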